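Student: How does this ring contraction run along its path, and how high is the climb?

Tutor: Let us begin with what is drawn. The reactant `[H]/N=[C:2]1/[N:8]=[C:4](C)O[C:3]1=C` is a ring of five atoms. In it C2 carries an exocyclic imine nitrogen with its hydrogen, and C2 is joined in the ring to N8 on one side and to C3 on the other. C3 carries an exocyclic methylene group and is bonded to the ring oxygen. C4 bears a methyl group, is bonded to the same oxygen, and is drawn with a double bond to N8. The product `C=[C:3]1O[C:4]1(C)[N:8]=[C:2]=N` has a ring of three atoms made of C3, the oxygen and C4, and from C4 hangs a chain in which C2 stands between two nitrogens with a double bond to each.

So the changes can be named from the drawings. C4-C3 forms. C3-C2 breaks. C4-N8 drops to a single bond, and C2-N8 rises to a double bond. The reacting atoms C2, C3, C4 and N8 form a ring of four atoms at the transition state.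

What would one expect from the structures alone? The forecaster pictured C3 swinging from C2 over to C4 across the N8 bridge. The forecaster reasoned that a shift of this type has no good polar route, so the barrier should be high. The forecaster judged the step to be unfavourable in energy, so the transition state should look like the product. From that the forecaster inferred that the breaking of the old bond would run ahead of the forming of the new one. The forecaster pictured a single smooth motion over one saddle, and it expected no intermediate.

Now we walk along the path, and two conventions come with us. For the energies, barriers are counted from the minimum at the reactant end of the path; unless something else is named they are given in electronic energy, in the gas phase, at B3LYP-D3(BJ)/def2-SVP. For the bonds, by bond order is meant the Wiberg bond order in the IAO basis.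

Look at the two carbon-carbon contacts of C3 in the middle of the stretch: 51% into the stretch of the path in which the bonds change, the electronic energy at B3LYP-D3(BJ)/def2-SVP in the gas phase stands at 89.3 kcal/mol above the minimum at the reactant end of the path; C4-C3 is 1.81 Å long (bond order 0.32), C3-C2 is 1.95 Å long (0.53). Where is the top? The transition state comes at 62% of the stretch of the path in which the bonds change. At that top the calculation finds a 92.4 kcal/mol barrier in electronic energy above the minimum at the reactant end of the path at B3LYP-D3(BJ)/def2-SVP in the gas phase. On the same geometries the second method yields a 92.5 kcal/mol barrier in electronic energy above the minimum at the reactant end of the path at ωB97M-V/def2-TZVP//B3LYP-D3(BJ)/def2-SVP in the gas phase. Regarding the height, the blind forecast of 48.0 kcal/mol for the barrier in electronic energy above the minimum at the reactant end of the path at B3LYP-D3(BJ)/def2-SVP in the gas phase was 44.4 kcal/mol too low.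

On the placement of the saddle, the blind forecast that the transition state would be late does not hold: judged by how far the bond changes have come, the transition state is central.

Next, watch each of the two bonds of C3 separately. C3-C2 reaches half of its change at 53% of the stretch of the path in which the bonds change. C4-C3 reaches half of its change at 61% of that stretch. The sequence: the blind forecast that C3-C2 would change before C4-C3 along the path has the numbers leaning in its favour: they put C3-C2 ahead, though not by enough on every measure for a firm call.

Finally, look at the small ring and the departing chain near the product end: 97% into the stretch of the path in which the bonds change, the electronic energy at B3LYP-D3(BJ)/def2-SVP in the gas phase stands at 69.5 kcal/mol above the minimum at the reactant end of the path; C4-C3 is 1.57 Å long (bond order 0.89), C3-C2 is 2.26 Å long (0.06). The blind forecast that the path would run in one stage holds: the path runs in one stage.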